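The question is how high the barrier is for the step that joins `CC=C=O` and `N#Cc1cccc(C=O)c1` into `C[C@H]1C(=O)O[C@H]1c1cccc(C#N)c1`. The labelled reaction is `C[CH:2]=[C:8]=O.N#Cc1cccc([CH:1]=[O:6])c1>>C[C@H:2]1[C:8](=O)[O:6][C@H:1]1c1cccc(C#N)c1`. C2 carries the methyl group and one hydrogen and is double-bonded to C8, which in turn is double-bonded to its own oxygen. C1 carries one hydrogen and a benzene ring, and it is double-bonded to O6; the cyano group stands on that ring, meta to C1. Two bonds form, C2-C1 and C8-O6. C2-C8 drops to a single bond, and C1-O6 drops to a single bond. The product holds a four-membered ring.

This one saddle point can be quoted as several numbers. What value does each kind of energy give it, and from which starting point is it counted?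

For the numbers that now come, what follows is electronic energy at ωB97M-V/def2-TZVP on geometries from B3LYP-D3(BJ)/def2-SVP in the gas phase wherever nothing else is named, with each barrier counted from the separated molecules. The calculation finds a 24.0 kcal/mol barrier in electronic energy above the separated molecules at ωB97M-V/def2-TZVP//B3LYP-D3(BJ)/def2-SVP in the gas phase. Zero-point energy is the vibrational energy that a molecule keeps even in its lowest state. With that term included, the saddle point carries a 25.2 kcal/mol barrier in electronic energy with zero-point energy above the separated molecules at ωB97M-V/def2-TZVP//B3LYP-D3(BJ)/def2-SVP in the gas phase. Enthalpy is the next kind, and here the saddle point has a 24.6 kcal/mol barrier in enthalpy above the separated molecules at ωB97M-V/def2-TZVP//B3LYP-D3(BJ)/def2-SVP in the gas phase. Passing on to free energy, the step has a 37.7 kcal/mol barrier in free energy (harmonic, 1 atm) above the separated molecules at ωB97M-V/def2-TZVP//B3LYP-D3(BJ)/def2-SVP in the gas phase. A different treatment of the low modes gives a 38.5 kcal/mol barrier in free energy (low modes after Grimme, 1 atm) above the separated molecules at ωB97M-V/def2-TZVP//B3LYP-D3(BJ)/def2-SVP in the gas phase. With the standard state changed as well, the step comes to a 36.6 kcal/mol barrier in free energy (low modes after Grimme, 1 M) above the separated molecules at ωB97M-V/def2-TZVP//B3LYP-D3(BJ)/def2-SVP in the gas phase.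

Each of these numbers starts from the separated molecules. From which other point can the count start? The same saddle point also stands at a 28.3 kcal/mol barrier in electronic energy above the complex of the two partners at ωB97M-V/def2-TZVP//B3LYP-D3(BJ)/def2-SVP in the gas phase. On the free-energy side, the same starting point gives a 30.7 kcal/mol barrier in free energy (low modes after Grimme, 1 M) above the complex of the two partners at ωB97M-V/def2-TZVP//B3LYP-D3(BJ)/def2-SVP in the gas phase. How far apart do the two zeros lie? Counted from the complex of the two partners the barrier in electronic energy at B3LYP-D3(BJ)/def2-SVP in the gas phase is 6.1 kcal/mol higher than counted from the separated molecules. Keep basis-set superposition in mind: with a double-zeta basis, partners that sit close use each other's basis functions, so the complex and the saddle point both come out a few kcal/mol too low relative to the separated molecules.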